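A: The bonds to name in `Fc1ccc([C:7]#[N+:1][CH-:5][C:3]2=[C:2]([CH3:4])CCC2)cc1>>Fc1ccc(/[CH:7]=[N:1]/[CH:5]=[C:3]2/CCC[C:2]2=[CH2:4])cc1` are H4-C7, which forms, and H4-C4, which breaks.

B: Where do those atoms sit?

A: C4 is the methyl carbon on C2, and C2 is double-bonded to C3 in a five-membered ring. C3 carries C5, the carbon with the formal minus charge. N1 has the formal plus charge, and C7 bears the fluorophenyl ring.

B: And the chain that H4 crosses?

A: It runs C4, C2, C3, C5, N1, C7: six atoms.

A: The step drawn here, read from left to right, is a [1,6] shift of hydrogen from a methyl group, cis to the dipole on the far carbon of the vinyl group, to the nitrile carbon of a C-vinyl nitrile ylide, giving a 2-azatriene.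

B: What happens to the bonds in between?

A: C4-C2 rises to a double bond, C2-C3 drops to a single bond, C3-C5 rises to a double bond, and N1-C7 drops from a triple to a double bond. Both formal charges are gone in the drawn product.

B: Which structures do the energies rest on?

A: The saddle point and the minima on both sides were optimised at B3LYP-D3(BJ)/def2-SVP. Every other level is a single point on those structures.

B: Then three questions. How high is the barrier at the geometry's own level? What does each other level give? How far does each differ from the geometry's own level?

A: The level is B3LYP-D3(BJ)/def2-SVP in the gas phase, the energies are given in electronic energy and a barrier is counted from the reactant at its lowest located minimum, unless something else is named. For the hydrogen's passage from C4 to C7, the calculation gives a barrier of 14.7 kcal/mol above the reactant at its lowest located minimum, in electronic energy at B3LYP-D3(BJ)/def2-SVP in the gas phase.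

B: And the step as a whole?

A: It comes with a -21.9 kcal/mol reaction energy between the reactant and the product, each at its lowest located minimum, in electronic energy at B3LYP-D3(BJ)/def2-SVP in the gas phase.

B: Now keep the basis set and change the functional.

A: On those same geometries the calculation returns a barrier of 15.7 kcal/mol above the reactant at its lowest located minimum, in electronic energy at ωB97X-D/def2-SVP//B3LYP-D3(BJ)/def2-SVP in the gas phase. For the whole step there is a -22.7 kcal/mol reaction energy between the reactant and the product, each at its lowest located minimum, in electronic energy at ωB97X-D/def2-SVP//B3LYP-D3(BJ)/def2-SVP in the gas phase.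

B: How far is that from the geometry's own level?

A: In electronic energy in the gas phase, the change from B3LYP-D3(BJ)/def2-SVP to ωB97X-D/def2-SVP//B3LYP-D3(BJ)/def2-SVP moves the barrier, counted from the reactant at its lowest located minimum, by 1.0 kcal/mol: the two values count as about the same.

B: Next, functional and basis set both change.

A: Here the saddle point stands at a barrier of 18.1 kcal/mol above the reactant at its lowest located minimum, in electronic energy at ωB97M-V/def2-TZVP//B3LYP-D3(BJ)/def2-SVP in the gas phase. The step as a whole carries a -24.6 kcal/mol reaction energy between the reactant and the product, each at its lowest located minimum, in electronic energy at ωB97M-V/def2-TZVP//B3LYP-D3(BJ)/def2-SVP in the gas phase.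

B: And the shift?

A: In electronic energy in the gas phase, the change from B3LYP-D3(BJ)/def2-SVP to ωB97M-V/def2-TZVP//B3LYP-D3(BJ)/def2-SVP raises the barrier, counted from the reactant at its lowest located minimum, by 3.4 kcal/mol.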